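How far does the barrier of this step move between two kinds of calculation, and what do I allow for on a next step of its class?

Start with the groups in the drawing, `C/[CH:1]=[N+:3](/C)[O-:6].FC(F)(F)[N:9]=[CH2:7]>>C[C@H:1]1[N:3](C)[O:6][N:9](C(F)(F)F)[CH2:7]1`. In the left molecule, C1 carries a methyl group and one hydrogen, N3 carries a methyl group and the formal positive charge, and O6 carries the formal negative charge. In the right molecule, C7 is a methylene end and N9 carries the trifluoromethyl group.

The step drawn here, read from left to right, is a 1,3-dipolar cycloaddition of a nitrone to an imine.

This way round is one of two ways in which these two partners could add; calculation alone does not settle which way such partners take in an experiment.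

Now take the bonds one at a time. Two bonds form: C1-C7 links the nitrone's carbon to the methylene end of the imine, and O6-N9 links the nitrone's oxygen to the imine's nitrogen. C1-N3 drops to a single bond, and C7-N9 drops to a single bond. The transition state is endo, with the trifluoromethyl group on N9 pointing to the side of the dipole's middle atom, N3. New in the product is a neutral five-membered ring of C1, N3, O6, N9 and C7, in which C1 bears a bond to C7 and O6 bears a bond to N9.

Electronic energies in the gas phase, barriers from the separated molecules; both levels on geometries from B3LYP-D3(BJ)/def2-SVP.

+6.9 kcal/mol: by so much this step's barrier moves from B3LYP-D3(BJ)/def2-SVP, 10.0 kcal/mol, to B3LYP-D3(BJ)/def2-TZVP, 16.9 kcal/mol.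

In its class the 65 steps computed alike have a median move of +5.2 kcal/mol; eight of ten moves range from +4.1 kcal/mol to +6.7 kcal/mol: this step lies over the upper end of that span.

For a next step of this class computed alike, add the class's median to its barrier at B3LYP-D3(BJ)/def2-SVP and allow 1.5 kcal/mol either way for the barrier at B3LYP-D3(BJ)/def2-TZVP: for eight of ten or more of the counted steps the allowance was enough.

This step itself: 10.0 kcal/mol at B3LYP-D3(BJ)/def2-SVP against 16.9 kcal/mol at B3LYP-D3(BJ)/def2-TZVP, 6.9 kcal/mol apart; with the median added 15.2 kcal/mol, 1.7 kcal/mol apart: outside the allowance.

None of the 65 steps counted is this step.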